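In `C[C:3](C#N)=[N+:8]=[N-:5].N#C[C:7]#[C:2]C#N>>C[C@:3]1(C#N)[N:8]=[N:5][C:2](C#N)=[C:7]1C#N`, which bonds have to be made, and which have to change? C3-C7 and N5-C2 are the two bonds to make. C3-N8 drops to a single bond, and C7-C2 drops from a triple bond to a double bond. N8-N5 is drawn as a double bond on both sides of the arrow. As drawn, from left to right, this step is a 1,3-dipolar cycloaddition of a diazo compound to an alkyne.

Start with the diazo compound, `C[C:3](C#N)=[N+:8]=[N-:5]`. What do you see at its carbon end? C3 carries a methyl group and a cyano group, and a double bond joins it to N8. N8 bears the formal positive charge, and the terminal atom N5 bears the formal negative charge.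

Now take the alkyne, `N#C[C:7]#[C:2]C#N`. What sits at its two reacting atoms? C7 and C2 are joined by the triple bond, and each carries one cyano group. Neither bears a hydrogen. Swap C7 and C2 and you have the same molecule, so you can join either alkyne carbon to C3 and reach the same connectivity. As labelled, C3 meets C7 and N5 meets C2. At the saddle point the reacting atoms form a ring of five atoms.

What is new in the product, `C[C@:3]1(C#N)[N:8]=[N:5][C:2](C#N)=[C:7]1C#N`? You now have a five-membered ring, and the formal charges have gone. C3 bears four different groups: the methyl group, the cyano group, N8 and C7. It is a stereocentre, drawn with one configuration. C2 is now bonded to N5, and C7 to C3, and each still carries its cyano group.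

Barriers from the separated molecules, in electronic energy, in the gas phase, on geometries optimised at B3LYP-D3(BJ)/def2-SVP. From B3LYP/def2-SVP to B3LYP-D3(BJ)/def2-SVP this step's barrier goes from 18.4 kcal/mol to 10.5 kcal/mol: by -7.9 kcal/mol. Among the 226 steps of its class computed alike the median move is -7.9 kcal/mol; between -9.7 kcal/mol and -6.2 kcal/mol lie eight of ten: this step lies inside that span. For a next step of this class computed alike: add the class's median to the barrier at B3LYP/def2-SVP and allow for 1.8 kcal/mol: so near the sum came to the barrier at B3LYP-D3(BJ)/def2-SVP in eight of ten or more of these steps. Tried on this step: 10.5 kcal/mol expected, 10.5 kcal/mol found at B3LYP-D3(BJ)/def2-SVP: off by 0.0 kcal/mol, inside the allowance.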